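`CC(=O)OC[C:7]#[C:5][CH2:2][B:4]1OCCO1.[CH2:8]=[O:1]>>CC(=O)OC[C:7](=[C:5]=[CH2:2])[CH2:8][O:1][B:4]1OCCO1`

`Fc1c(F)c(F)c([C:7]#[C:5][CH2:2][B:4]2OCCO2)c(F)c1F.[CH2:8]=[O:1]>>Fc1c(F)c(F)c([C:7](=[C:5]=[CH2:2])[CH2:8][O:1][B:4]2OCCO2)c(F)c1F`

The two reactions shown share their class: either one, taken from left to right as drawn, is a propargylboration of an aldehyde, in which the far end of the triple bond takes the carbonyl carbon over a ring of six.

Common to the acetoxymethyl member, drawn first, and the pentafluorophenyl member, drawn second: formaldehyde, with C8 double-bonded to O1, is one of the two molecules on the left-hand side. The other molecule has a chain in which the methylene carbon C2 joins B4 to C5, and C5 and C7 share a triple bond. B4 stands in a ring of five atoms, closed by two oxygens and two carbons. The right-hand side of each reaction is one molecule.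

That molecule has two new bonds, C7-C8 and B4-O1, and C2-B4 is gone. C8 now links C7 to O1, and O1 is bound to B4. Also changed as drawn: C5-C2 rises to a double bond, C7-C5 is triple on the left and double on the right, and O1-C8 drops to a single bond. C2, C5 and C7 make up an allene on the right, with C2 as its methylene end.

The one changed group stands on C7. In the acetoxymethyl member, C7 carries a methylene carbon bearing the acetate oxygen. In the pentafluorophenyl member, C7 carries a ring carbon of a six-membered carbon ring with five fluorines. On both sides of each reaction the group is bound directly to C7, an atom whose bonds change.

Lower means further towards the negative; at 1.0 kcal/mol or less apart, two reaction energies are too close to call; the four reaction energies are computed at B3LYP-D3(BJ)/def2-SVP for the gas phase; either member's reaction energy is a difference between the separate, relaxed molecules of the two sides: right-hand side less left-hand side; neither kind of energy has structures of its own: structures and harmonic frequencies are those of B3LYP-D3(BJ)/def2-SVP; each free energy is that of ideal gases at 1 atm and 298.15 K; both reactions join two molecules into one; the entropy lost with the free motion of two molecules enters only the free energy, with a plus sign.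

The acetoxymethyl member's reaction energy in electronic energy amounts to -55.9 kcal/mol, the pentafluorophenyl member's to -48.7 kcal/mol: a difference of 7.2 kcal/mol, and the acetoxymethyl member lies lower.

In free energy the acetoxymethyl member shows a reaction energy of -36.3 kcal/mol, the pentafluorophenyl member one of -30.7 kcal/mol; the difference comes to 5.6 kcal/mol, and the lower value belongs to the acetoxymethyl member.

The pentafluorophenyl member's reaction energy less the acetoxymethyl member's equals the energy of an exchange on paper, in which the pentafluorophenyl member's reaction runs forwards and the acetoxymethyl member's backwards.

The shifts from electronic energy to free energy are +19.6 kcal/mol (the acetoxymethyl member) and +18.0 kcal/mol (the pentafluorophenyl member); the difference between the two changes by 1.6 kcal/mol, from +7.2 kcal/mol to +5.6 kcal/mol.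

For 37 counted pairs from 41 reactions of the class, 1.0 kcal/mol is the median size of a difference's change, 16.4 kcal/mol that of a reaction energy's shift; in eight pairs out of ten the change is 1.3 kcal/mol or less; of 26 pairs with a lower member in electronic energy, that member is still the lower in free energy in 23, the other one in none, and the call is too close in 3; the pairs counted for the class include this pair.

If a pair is a new one of this class, estimate the difference in free energy by the one in electronic energy; eight times out of ten the two lie within 1.3 kcal/mol; the ranking is kept in 23 of 26 ranked pairs; single reaction energies are shifted at least twice as much, 16.4 kcal/mol against 1.0 kcal/mol in the median; the counts compare one setting with the other and give no verdict on the harmonic treatment.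

This pair: a change of 1.6 kcal/mol in the difference, outside the 1.3 kcal/mol that covers eight pairs in ten; and the acetoxymethyl member keeps the lower reaction energy from electronic energy to free energy.

How often such an estimate holds was counted on some computed cases of the class; for further cases it may hold less often.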